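Student: How high is the barrier when these two molecules close a ring, and how close did a forecast made from the drawings alone come?

Begin with what the forecaster could see, and what not. It had the drawn structures, the list of bonds that change, and the method and medium that the energies refer to. It had no energy, no length and no bond order from the calculation. To fix the names: partner A is `[CH:8]#[N+:3][O-:4]`, which bears N3, O4 and C8, and partner B is `C[C:9]1=[CH:2]CCC1=O`, which bears C2 and C9. The whole step, with labels, is `[CH:8]#[N+:3][O-:4].C[C:9]1=[CH:2]CCC1=O>>C[C@@:9]12C(=O)CC[C@@H:2]1[O:4][N:3]=[CH:8]2`. Reading the drawings, C8-C9 forms and O4-C2 forms, and the reacting atoms C8, N3, O4, C2 and C9 make up a ring of five atoms. C9 carries the methyl group and sits next to the carbonyl carbon. C2 carries a hydrogen. In the product C9 is bonded to four carbon atoms.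

Now the reasoning. The forecaster pictured both new bonds closing in one transition state, though it thought they need not close evenly. It mistook the carbon end of partner A for the nucleophilic end, which in a nitrile oxide is the oxygen, and so reasoned that this carbon would rather go to C2, which it judged the electrophilic site of partner B. The forecaster judged the pairing of C8 with C9 a mismatch on that mistaken premise, and it expected C9 to be hard to reach as it becomes a quaternary centre. It therefore expected C8-C9 to be long at the saddle point and O4-C2 to be further developed there. For the barrier, the forecaster reasoned that the small, unsubstituted partner A should keep the intrinsic electronic cost moderate. It thought that bringing two molecules together would add an entropy penalty to the free energy, and that the supposedly mismatched orientation and the quaternary centre would add something on top. Since both new bonds should still be long, the forecaster expected a transition state lying early on the path.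

Turn to the optimised saddle point, beginning with the carbon-carbon contact. It has C8-C9 at 2.18 Å at the transition state. The forecast of 2.35 Å for C8-C9 is 0.17 Å longer than the calculated value. The carbon-oxygen contact in the same structure is O4-C2 at 2.28 Å. On this second distance, the forecast of 2.15 Å for O4-C2 is 0.13 Å shorter than the calculated value and counts as a hit. For scale, the finished ring has C8-C9 at 1.51 Å at the product end of the path and O4-C2 at 1.45 Å.

Lengths say how near the atoms are; bond orders say how far the bonding has come. A word on definitions: the bond orders are of Wiberg's kind, in the IAO basis and the charges are IAO charges, at B3LYP-D3(BJ)/def2-SVP. On that measure C8-C9 stands at 30% of its change in bond order at the transition state, and O4-C2 stands at 27% of its change in bond order. The calculation also finds that the bond order of C8-C9 at the transition state, 0.29, and that of O4-C2, 0.25, are about the same. The guess that O4-C2 would be further developed than C8-C9 does not hold, by length or by bond order. As an average, the two forming bonds have made 29% of their change in bond order on average at the transition state. Where, then, does the saddle point lie along the path? The blind forecast that the transition state would be early holds: this is an early transition state.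

The energy remains. By convention, energies are given in free energy (harmonic, 1 M) at ωB97M-V/def2-TZVP//B3LYP-D3(BJ)/def2-SVP in the gas phase, unless something else is named, and a barrier is counted from the separated molecules. As for what it costs each partner to take its shape at the saddle point, the electronic distortion energy of partner B at B3LYP-D3(BJ)/def2-SVP in the gas phase, 5.9 kcal/mol, is smaller than that of partner A, 21.1 kcal/mol. Against these costs stands an electronic interaction energy of -16.3 kcal/mol between the two distorted partners at the transition state at B3LYP-D3(BJ)/def2-SVP in the gas phase. The ring closure itself comes with a -28.5 kcal/mol reaction energy in free energy (harmonic, 1 M) between the separate, relaxed molecules of the two sides at ωB97M-V/def2-TZVP//B3LYP-D3(BJ)/def2-SVP in the gas phase. Your question about the climb is answered by a barrier of 25.7 kcal/mol in free energy (harmonic, 1 M) above the separated molecules at ωB97M-V/def2-TZVP//B3LYP-D3(BJ)/def2-SVP in the gas phase. The blind forecast of 27.0 kcal/mol for the barrier in free energy (harmonic, 1 M) above the separated molecules at ωB97M-V/def2-TZVP//B3LYP-D3(BJ)/def2-SVP in the gas phase lies 1.3 kcal/mol over the calculated value and counts as a hit.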